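Bonds to make and break, named by atom label, all come off this drawing: `CC1(O)C[CH2:1][CH2:4][N:5]1N>>[H]/[C-:4]=[N+:5](\N)C(C)(O)C[CH3:1]`. This step is classed by the bonds that change in it: a carbon-hydrogen bond forms, a carbon-carbon bond breaks, a carbon-hydrogen bond breaks and a carbon-nitrogen single bond becomes a double bond; the other members are steps that start from one molecule, taken from two public data sets and computed anew, that share this pattern. Of a structure only the changing bonds, and which of them have an atom in common, decide on membership; 10 non-hydrogen atoms is the largest member's size.

Start with the reactant, `CC1(O)C[CH2:1][CH2:4][N:5]1N`: one molecule, built on a saturated five-membered ring of four carbons and one nitrogen. N5 is the ring nitrogen, and it carries an amino group outside the ring. On one side of N5 stands the ring carbon with a methyl group and a hydroxyl group. On the other side stands C4, a methylene carbon, with H4 as one of its two hydrogens. C4 is bonded to C1, another methylene carbon, and C1 connects through a third methylene to the carbon with the methyl and hydroxyl groups.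

Now the changes. C4-C1 breaks, and that opens the ring. C4-H4 breaks and C1-H4 forms in the same step, with H4 ending up on its old neighbour C1. C4-N5 rises to a double bond. At the saddle point, C1, C4 and H4 form a three-membered ring, and N5 lies outside it.

The product, `[H]/[C-:4]=[N+:5](\N)C(C)(O)C[CH3:1]`, is an open chain. C1 is now a methyl carbon with the former H4 as its third hydrogen, at the end of a new ethyl group. C4 bears one hydrogen and a formal negative charge, and N5 bears a formal positive charge.

The two barriers told here count from the minimum at the reactant end of the path; in this class one molecule passes through the saddle point; all at B3LYP-D3(BJ)/def2-SVP, geometries and harmonic frequencies too, as an ideal gas at 298.15 K and 1 atm. A Gibbs free energy of activation adds to the electronic barrier the changes in zero-point energy, thermal enthalpy and, times minus the temperature, entropy. The electronic barrier of this step, 67.6 kcal/mol, becomes 62.5 kcal/mol in free energy: the correction amounts to -5.1 kcal/mol. -0.4 kcal/mol is the entropy term by itself: translation and nearly all rotation of the single molecule carry through to the saddle point unchanged. The class is counted over 89 steps: their median correction is -5.5 kcal/mol, and four in five of them fall between -6.4 kcal/mol and -4.3 kcal/mol; the step told here lies inside that range. A margin of 1.2 kcal/mol around the electronic barrier less 5.5 kcal/mol took in at least four in five of these steps: keep it for a further step. Checked on this step itself: 62.1 kcal/mol from the rule, 62.5 kcal/mol from the calculation, a distance of 0.4 kcal/mol, inside the margin. This step's electronic barrier is better taken from ωB97M-V/def2-TZVP, which on the same geometries gives 76.1 kcal/mol.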